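`Br[c:2]1[cH:8][cH:7]o[cH:9]1.COC(=O)[C:1](Br)=[CH2:3]`

Start with the ring of atoms in which the bonds change: at the saddle point the reacting atoms C1, C3, C7, C8, C2 and C9 make a ring of six, and its shape is endo, with the ester carbonyl group s-cis to the reacting C3-C1 double bond. You can trace that ring yourself from the two starting molecules. The bromofuran `Br[c:2]1[cH:8][cH:7]o[cH:9]1` brings four carbons, C7, C8, C2 and C9, with the bromine on C2 and the ring oxygen joining C7 to C9. The bromoacrylate `COC(=O)[C:1](Br)=[CH2:3]` brings two, C1 and C3; C1 bears both a bromine and the methyl ester group, and C3 is a methylene end.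

What has to happen? Two bonds form: C7-C3 is a new bond, and C9-C1 is a new bond. Inside the furan, C7-C8 drops to a single bond, C2-C9 drops to a single bond, and C8-C2 rises to a double bond. In the acrylate, C3-C1 drops to a single bond. The outcome is the oxygen-bridged bicycle `COC(=O)[C@:1]1(Br)[C@H:9]2O[C@H:7]([CH:8]=[C:2]2Br)[CH2:3]1`.

Now to energies, and you need the convention before any number: what follows is electronic energy at B3LYP-D3(BJ)/def2-SVP in the gas phase wherever nothing else is named, with each barrier counted from the separated molecules. The saddle point and the minima on both sides were optimised at that level, and every other level is a single point on those structures. How high is the barrier at the geometry's own level? The calculation finds a 12.5 kcal/mol barrier in electronic energy above the separated molecules at B3LYP-D3(BJ)/def2-SVP in the gas phase.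

What do the other levels say of the same saddle point? Take them one by one. With the basis set kept, you get a 9.4 kcal/mol barrier in electronic energy above the separated molecules at PBE0-D3(BJ)/def2-SVP//B3LYP-D3(BJ)/def2-SVP in the gas phase. Next in line stands a 16.1 kcal/mol barrier in electronic energy above the separated molecules at ωB97X-D/def2-SVP//B3LYP-D3(BJ)/def2-SVP in the gas phase. The same name with another basis set yields a 19.6 kcal/mol barrier in electronic energy above the separated molecules at ωB97X-D/def2-TZVP//B3LYP-D3(BJ)/def2-SVP in the gas phase. The remaining level returns a 17.1 kcal/mol barrier in electronic energy above the separated molecules at ωB97M-V/def2-TZVP//B3LYP-D3(BJ)/def2-SVP in the gas phase.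

And the reaction energy? At the geometry's own level the step has a reaction energy of -14.0 kcal/mol in electronic energy between the separate, relaxed molecules of the two sides at B3LYP-D3(BJ)/def2-SVP in the gas phase. The second level computes a reaction energy of -22.1 kcal/mol in electronic energy between the separate, relaxed molecules of the two sides at PBE0-D3(BJ)/def2-SVP//B3LYP-D3(BJ)/def2-SVP in the gas phase. Then comes a reaction energy of -18.0 kcal/mol in electronic energy between the separate, relaxed molecules of the two sides at ωB97X-D/def2-SVP//B3LYP-D3(BJ)/def2-SVP in the gas phase. After that you meet a reaction energy of -13.8 kcal/mol in electronic energy between the separate, relaxed molecules of the two sides at ωB97X-D/def2-TZVP//B3LYP-D3(BJ)/def2-SVP in the gas phase. The list closes with a reaction energy of -17.8 kcal/mol in electronic energy between the separate, relaxed molecules of the two sides at ωB97M-V/def2-TZVP//B3LYP-D3(BJ)/def2-SVP in the gas phase.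

How far does each barrier stand from the one at the geometry's own level? Keep the same order. In electronic energy in the gas phase, the change from B3LYP-D3(BJ)/def2-SVP to PBE0-D3(BJ)/def2-SVP//B3LYP-D3(BJ)/def2-SVP lowers the barrier, counted from the separated molecules, by 3.1 kcal/mol. In electronic energy in the gas phase, the change from B3LYP-D3(BJ)/def2-SVP to ωB97X-D/def2-SVP//B3LYP-D3(BJ)/def2-SVP raises the barrier, counted from the separated molecules, by 3.6 kcal/mol. In electronic energy in the gas phase, the change from B3LYP-D3(BJ)/def2-SVP to ωB97X-D/def2-TZVP//B3LYP-D3(BJ)/def2-SVP raises the barrier, counted from the separated molecules, by 7.1 kcal/mol. In electronic energy in the gas phase, the change from B3LYP-D3(BJ)/def2-SVP to ωB97M-V/def2-TZVP//B3LYP-D3(BJ)/def2-SVP raises the barrier, counted from the separated molecules, by 4.6 kcal/mol.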